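In `C[C:9](C)=[N:7][C@@H:2](N)[NH:4]C>>C[C:9](C)(/[N:7]=[CH:2]/N)[NH:4]C`, N4-C9 has to be made and C2-N4 has to be broken: what do two kinds of calculation give for the barrier of this step, and what may I allow for on a next step of its kind?

A carbon-nitrogen bond forms, a carbon-nitrogen bond breaks, a carbon-nitrogen single bond becomes a double bond and a carbon-nitrogen double bond becomes a single bond: this step and the other members of its class, steps that start from one molecule, taken from a public data set and computed anew, share this pattern of bonds. Membership goes by the changing bonds and by which of them share an atom, not by what else the molecule bears; the largest member has 10 non-hydrogen atoms.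

Let us take your molecule slowly, beginning at its centre. The reactant is built around C2, a carbon with four single bonds. C2 carries one hydrogen, an amino group and two further nitrogens, N4 and N7, and it is a stereocentre as drawn. N4 bears one hydrogen and a methyl group. N7 has a double bond to C9, and C9 bears two methyl groups. The two bonds you named are linked through N7, which stands between C2 and C9. N4 leaves C2 and attaches to C9, the other carbon on N7. C9-N7 drops to a single bond, and C2-N7 rises to a double bond. At the saddle point, C2, N4, C9 and N7 form a ring of four atoms. In the product, C9 has four single bonds, to its two methyl groups, N4 and N7, while C2 now bears one hydrogen, the amino group and its double bond to N7.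

Both barriers are electronic energies in the gas phase, counted from the minimum at the reactant end of the path, on geometries from B3LYP-D3(BJ)/def2-SVP. -1.4 kcal/mol: by so much this step's barrier moves from B3LYP/def2-SVP, 50.9 kcal/mol, to B3LYP-D3(BJ)/def2-SVP, 49.5 kcal/mol. Of its class 116 steps are computed alike: for them that move has a median of -0.7 kcal/mol, and eight of ten lie between -2.3 kcal/mol and 0.0 kcal/mol: this step lies inside that span. The class moves by -0.7 kcal/mol in the median, by less than its allowance; on a single step the median may help or not; what carries over to a next step computed alike is the barrier at B3LYP/def2-SVP plus the class's median, with an allowance of 1.6 kcal/mol, as an estimate of the barrier at B3LYP-D3(BJ)/def2-SVP: it held in eight of ten or more of these steps. 1.4 kcal/mol is this step's miss with nothing added, 0.7 kcal/mol its miss with the median added (50.9 kcal/mol gives 50.2 kcal/mol, against 49.5 kcal/mol at B3LYP-D3(BJ)/def2-SVP); the second is within the allowance. This step is itself among the 116 steps counted.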